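What barrier does this step have in two kinds of calculation on one set of geometries, where does the difference between them lie among the steps of its class, and what is to be allowed for on a next step of that class?

The nitrile sulfide `COC(=O)C[C:7]#[N+:2][S-:9]` carries at C7 a methylene group that leads on to a methyl ester group; N2 stands between C7 and the terminal S9, with a formal positive charge on N2 and a formal negative charge on S9. The alkene `COC(=O)O[CH:3]=[CH2:8]` has at C3 one hydrogen and the oxygen of a methyl carbonate group, and C8 is an unsubstituted methylene end. The ester group stands two carbons away from C7 and the carbonate group is joined to C3 through oxygen, so neither carbonyl carbon is a reacting atom. The product as drawn is `COC(=O)C[C:7]1=[N:2][S:9][CH2:8][C@H:3]1OC(=O)OC`. The step drawn here, read from left to right, is a 1,3-dipolar cycloaddition of a nitrile sulfide to an alkene.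

Four bonds change between the labelled atoms. Two bonds form: C7-C3 joins the carbon end of the nitrile sulfide to the oxygen-bearing carbon of the alkene, and S9-C8 joins its sulfur end to the methylene end of the alkene. The triple bond C7-N2 drops to a double bond, and the double bond C3-C8 drops to a single bond. The product holds a new five-membered ring of three carbons, one nitrogen and one sulfur. In that ring the formal charges on N2 and S9 are gone, C7 bears the methylene group with its ester as a side chain, C8 is a ring methylene bonded to S9, and C3 is a stereocentre bearing hydrogen and the carbonate oxygen.

Geometries from B3LYP-D3(BJ)/def2-SVP; on them electronic energies in the gas phase, barriers from the complex of the two partners. Counted from the separated molecules this step's barrier at B3LYP/def2-SVP is 12.7 kcal/mol: the two first bind to a complex 5.4 kcal/mol below them, and it is from that complex that the climb to the saddle point starts; so the barriers here count from it. The depth of the complex is no sharp number here: in a double-zeta basis close partners borrow each other's basis functions, and that lowers both the complex and the transition state by a few kcal/mol against the separated molecules. 18.1 kcal/mol at B3LYP/def2-SVP, 15.7 kcal/mol at B3LYP-D3(BJ)/def2-SVP: this step's barrier moves by -2.4 kcal/mol between the two. For that change the class's median is -2.7 kcal/mol over 667 steps computed alike; eight of ten lie between -3.8 kcal/mol and -1.2 kcal/mol; this step lies inside that span. What to allow for on a next step of this class computed alike: 1.5 kcal/mol around the barrier at B3LYP/def2-SVP with the class's median added, as in eight of ten or more of these steps. For this step the sum is 15.4 kcal/mol and the barrier at B3LYP-D3(BJ)/def2-SVP 15.7 kcal/mol: 0.3 kcal/mol apart, within the allowance; taken as it is, the barrier at B3LYP/def2-SVP misses that at B3LYP-D3(BJ)/def2-SVP by 2.4 kcal/mol; this step is one of the 667 steps counted.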